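Bonds to make and break, note to self, all read off this drawing: `COC(OC)c1cc[c:6](-[c:8]2[n:5][o:7][c:3](=O)[o:9]2)cn1>>COC(OC)c1cc[c:6]([N:5]=[C:8]=[O:9])cn1.O=[C:3]=[O:7]`.

As drawn, from left to right, this step is a loss of carbon dioxide from a dioxazolone to an isocyanate (the Lossen type).

The one new bond is C6-N5, and three bonds are gone: C6-C8, N5-O7 and C3-O9. Now the molecules. The reactant `COC(OC)c1cc[c:6](-[c:8]2[n:5][o:7][c:3](=O)[o:9]2)cn1` is a pyridine with two substituents para to each other. One is a dimethoxymethyl group, an acetal carbon with two methoxy groups, on the ring carbon next to the ring nitrogen. The other is the dioxazolone. That ring is five-membered, with two carbons, two oxygens and one nitrogen, and its atoms run C8, N5, O7, C3, O9 and back to C8. C8 is the ring carbon tied to the pyridine through C6-C8. C3 is a carbonyl carbon, and its exocyclic oxygen carries no label. C6 is an aromatic carbon with no hydrogen on it, and N5 has no hydrogen either. Two molecules stand on the product side. The isocyanate `COC(OC)c1cc[c:6]([N:5]=[C:8]=[O:9])cn1` has N5 on the pyridine at C6, in place of C8. C8-O9 rises to a double bond, which gives the chain N5, C8, O9 its two cumulated double bonds. Carbon dioxide `O=[C:3]=[O:7]` is made of C3, O7 and the unlabelled oxygen. O7-C3 rises to a double bond. O9 ends up in the isocyanate and O7 in carbon dioxide, and C3-O9 and N5-O7 were the links between those two fragments.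

A single level serves throughout, B3LYP-D3(BJ)/def2-SVP in the gas phase, for geometries and harmonic frequencies too; for both reaction energies the reactant side's energy is taken off the product side's: a difference between the separate, relaxed molecules of the two sides; throughout this class one molecule becomes two.

A correction of -2.6 kcal/mol leads from this step's reaction energy of -41.7 kcal/mol in electronic energy to -44.3 kcal/mol with zero-point energy.

Every vibration keeps some energy even at absolute zero, its zero-point energy; where one molecule splits, some of its vibrations turn into translation and rotation of the two parts, which takes from the product side's zero-point energy.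

For the 8,144 computed steps of whatever class in which one molecule becomes two, the largest with 24 non-hydrogen atoms, the median of the corrections is -3.8 kcal/mol and four in five fall between -5.0 kcal/mol and -2.4 kcal/mol; without a class to go by, the estimate is the electronic reaction energy less 3.8 kcal/mol, give or take 1.4 kcal/mol.

Narrowed to this class (256 counted steps) the median correction is -2.6 kcal/mol and four in five fall between -2.8 kcal/mol and -2.5 kcal/mol; the step told here stands inside that range.

With the class known, take 2.6 kcal/mol off a further step's electronic reaction energy to get the one with zero-point energy, with a margin of 0.2 kcal/mol (how far that range reaches from its median); both margins are on the correction between the two kinds of energy, neither on the level's own error.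

Here the rule by the count of molecules yields -45.5 kcal/mol and the calculation -44.3 kcal/mol: a gap of 1.2 kcal/mol, inside that rule's margin of 1.4 kcal/mol.

The class's rule on this step: -41.7 kcal/mol less 2.6 kcal/mol gives -44.3 kcal/mol, which is the computed value to the tenth; the nearer estimate is the class's.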